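`CCC[N-:5]/[N+:6](C)=[N:7]/C.C[C:3]#[CH:8]`

Five atoms make the ring I have to follow: N5, N6, N7, C8 and C3. I write the step down as drawn: `CCC[N-:5]/[N+:6](C)=[N:7]/C.C[C:3]#[CH:8]>>CCC[N:5]1[N:6](C)[N:7](C)[CH:8]=[C:3]1C`. The step drawn here, read from left to right, is a 1,3-dipolar cycloaddition of an azimine to an alkyne.

I start on the left, with the three nitrogens. They sit in a chain, N5 joined to N6 and N6 joined to N7. N5 carries the propyl group and the formal negative charge. N6 carries a methyl group and the formal positive charge. N7 carries the other methyl group. N7-N6 is drawn as a double bond, and N5-N6 is drawn single.

Now the partner, `[CH:8]#[C:3]C`. It has three carbons. C3 carries the methyl group, C8 carries the one hydrogen, and C8-C3 is drawn as a triple bond.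

Now the right side, `CCC[N:5]1[C:3](C)=[CH:8][N:7](C)[N:6]1C`. It is a five-membered ring of three nitrogens and two carbons. N5 is bonded to C3, and N7 is bonded to C8. So two bonds form, N7-C8 and N5-C3, and the ring closes. N7-N6 drops to a single bond. C8-C3 is drawn double on this side, with the hydrogen on C8 and the methyl group on C3. The nitrogens keep their groups: propyl on N5, methyl on N6 and on N7. No formal charge remains on N5 or N6.

The drawing ends there. I take the open matters one question at a time, moving from the reactant end toward the product end. I fix two conventions now. Bond orders are Wiberg bond orders in the IAO basis. Here the level is B3LYP-D3(BJ)/def2-SVP in the gas phase, energies are told in electronic energy and a barrier is measured from the complex of the two partners, save where something else is named.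

I begin with the saddle point. Where does the transition state lie? The transition state lies at 42% of the stretch of the path in which the bonds change.

I commit to that place and look at N7-C8 and N5-C3 there. The point at 42% of the stretch of the path in which the bonds change has an electronic energy at B3LYP-D3(BJ)/def2-SVP in the gas phase of 21.0 kcal/mol above the complex of the two partners, with 2.09 Å for N7-C8 (bond order 0.38), 2.22 Å for N5-C3 (0.31).

How high is the barrier? In the calculation the climb comes out as a barrier of 21.0 kcal/mol at B3LYP-D3(BJ)/def2-SVP in the gas phase, in electronic energy, above the complex of the two partners, and right beside it stands a barrier of 23.7 kcal/mol at ωB97M-V/def2-TZVP//B3LYP-D3(BJ)/def2-SVP in the gas phase, in electronic energy, above the complex of the two partners.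

Next I place this saddle point on the way from one side to the other. Is the transition state early or late? Early or late is judged here by the bond orders: on average the two forming bonds have come 33% of their way at the transition state (early under 40%, late over 60%), which makes it early; the place on the way, in per cent of the stretch, is a second measure.

The path runs in one stage.

I walk on past the saddle point and stay with N7 and C8, then N5 and C3. The point at 75% of the stretch of the path in which the bonds change has an electronic energy at B3LYP-D3(BJ)/def2-SVP in the gas phase of 0.5 kcal/mol above the complex of the two partners, with 1.71 Å for N7-C8 (bond order 0.84), 1.86 Å for N5-C3 (0.73). The point at 75% of that stretch is not the path's end: its energy stands 41.5 kcal/mol above the minimum at the product end of the path. The calculation gives a reaction energy of -41.0 kcal/mol at B3LYP-D3(BJ)/def2-SVP in the gas phase, in electronic energy, between the minima at the two ends of the path.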